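Look at the drawing: `CCC[CH2:6][C:4]([NH:3][c:1]1[n:7]nc(-c2cc3CCCCc3cc2)o1)=[O:2]`. Start at the saturated ring of the tetrahydronaphthyl group at one end, pass through its aromatic ring to the oxadiazole ring, and stop at C1, which is bonded to N7, to the ring oxygen and to N3. N3 holds H3 and binds C4, the carbonyl carbon, which carries O2 and, through C6, the butyl chain. What moves here? No bond forms or breaks: this is a rotation around the carbon-nitrogen bond in an N-aryl amide. You can now name the moving part: C4-N3, with C1 and H3 as the atoms it carries round.

The forecaster began with C4-N3, where the electron pair on N3 feeds into the carbonyl, and reasoned that turning the bond would break that overlap. N3 already shared its electrons with the electron-poor oxadiazole ring through C1, however, so the barrier was judged to fall clearly below that of a simple alkyl amide and even an ordinary anilide. The starting form, with the ring heteroatoms near O2, seemed to carry some repulsion that would trim the barrier further. At the transition state the forecaster pictured N3 turning its electron pair fully toward the ring, with N3-C1 shortening and partly repaying the lost overlap. The butyl chain was taken as a minor contact and the distant tetrahydronaphthyl group as almost irrelevant. An acyl carbon bonded to a weakly donating nitrogen was thought to stay long, which set the forecast for the axis at a nearly single-bond value.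

What did the calculation find? The neural network potential OrbMol v2 yielded both energies and geometries. At the start C1 stands on the side of O2, and at the end H3 does. C4-N3 is 1.39 Å at the start, 1.47 Å in the transition structure and 1.39 Å at the end. The forecast of 1.45 Å for the axis at the saddle point ended up 0.02 Å too short. How do the atoms around the axis stand? At the saddle point C1 and H3 straddle the carbonyl plane and lean toward O2. The dihedral angle O2-C4-N3-H3 reads 68° in the transition state, against about 170° at the start and about 10° at the end. At the saddle point the dihedral angle O2-C4-N3-C1 comes to -59°; it is about 10° at the start and about -175° at the end. The sum of the three bond angles at N3 moves from 358° through about 340° in the transition state to 360°. Just one of the two ways over the top was computed. C4-C6 is 1.50 Å at the transition state, against 1.52 Å at the start and 1.51 Å at the end. C4-O2 stands at 1.20 Å in the transition structure, against 1.21 Å at the start and 1.21 Å at the end. The potential was fitted to ωB97M-V with def2-TZVPD. What else moves? C6-C4 turns as well on the way. A turn about N3-C1 comes with the motion. The twist about N3-C1 (zero when flat) moves from about 25° through about 40° at the transition state to about 50°. Numbers mean gas-phase electronic energy, counted from the starting minimum, unless said otherwise. You read off an 11.8 kcal/mol barrier in electronic energy. The path began from a single initial conformer. The guess for the barrier in electronic energy, 13.5 kcal/mol, turned out 1.7 kcal/mol too high. Alongside it stands 11.8 kcal/mol as the free energy of activation at 298 K (Grimme's treatment of low modes). The end minus the start comes to 0.8 kcal/mol in electronic energy, and the two count as level. In free energy at 298 K, end minus start is 1.0 kcal/mol.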